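I start from the drawn step: `C/[N+:3]([CH2-:8])=[CH:2]/C.CC[C:9]#[C:1]C>>CC[C:9]1=[C:1](C)[CH2:8][N:3](C)[C@@H:2]1C`. Two bonds have to form, C2-C9 and C8-C1. No bond is drawn as breaking. C2-N3 drops to a single bond. C9-C1 is drawn triple in the alkyne and double in the product. C8 is the methylene end of the ylide, with a formal negative charge, and N3 carries the formal positive charge and a methyl group. C2 bears a methyl group, C9 an ethyl group and C1 a methyl group. The product ring holds C2, N3, C8, C1 and C9, which makes five atoms.

The step drawn here, read from left to right, is a 1,3-dipolar cycloaddition of an azomethine ylide to an alkyne.

Now I ask about the climb. How high is it? What happens to that number when I change the kind of energy? What happens when I change the functional on the same geometries? And what does a solvent continuum do? I fix my convention now: what follows is electronic energy at ωB97M-V/def2-TZVP on geometries from B3LYP-D3(BJ)/def2-SVP in the gas phase, with each barrier counted from the separated molecules, wherever nothing else is named. On that footing, the calculation finds a barrier that comes to 4.9 kcal/mol above the separated molecules, in electronic energy at ωB97M-V/def2-TZVP//B3LYP-D3(BJ)/def2-SVP in the gas phase.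

I go through the kinds of energy one at a time. With the zero-point term I have a barrier that comes to 6.8 kcal/mol above the separated molecules, in electronic energy with zero-point energy at ωB97M-V/def2-TZVP//B3LYP-D3(BJ)/def2-SVP in the gas phase. One kind on, I write down a barrier that comes to 5.9 kcal/mol above the separated molecules, in enthalpy at ωB97M-V/def2-TZVP//B3LYP-D3(BJ)/def2-SVP in the gas phase. Then I reach a barrier that comes to 21.0 kcal/mol above the separated molecules, in free energy (harmonic, 1 atm) at ωB97M-V/def2-TZVP//B3LYP-D3(BJ)/def2-SVP in the gas phase.

Now the soft vibrations. In the Grimme treatment, each vibration's entropy lies between that of a harmonic oscillator and that of a free rotor, the softer the vibration the closer to the rotor, while zero-point energy and enthalpy stay harmonic. That treatment leaves me with a barrier that comes to 20.5 kcal/mol above the separated molecules, in free energy (low modes after Grimme, 1 atm) at ωB97M-V/def2-TZVP//B3LYP-D3(BJ)/def2-SVP in the gas phase.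

The standard state is my next switch. Made alone, it brings a barrier that comes to 19.1 kcal/mol above the separated molecules, in free energy (harmonic, 1 M) at ωB97M-V/def2-TZVP//B3LYP-D3(BJ)/def2-SVP in the gas phase. With both switches made, I hold a barrier that comes to 18.6 kcal/mol above the separated molecules, in free energy (low modes after Grimme, 1 M) at ωB97M-V/def2-TZVP//B3LYP-D3(BJ)/def2-SVP in the gas phase.

I go back to bare electronic energy and change the functional. Here, one set of structures, the saddle point and the minima on both sides as optimised at B3LYP-D3(BJ)/def2-SVP, gives a barrier in electronic energy above the separated molecules in the gas phase of 2.1 kcal/mol at B3LYP-D3(BJ)/def2-SVP, 5.6 kcal/mol at M06-2X/def2-TZVP, 3.8 kcal/mol at PBE0-D3(BJ)/def2-TZVP and 4.9 kcal/mol at ωB97M-V/def2-TZVP. I take each shift against the geometry's own level in turn. For one functional, from B3LYP-D3(BJ)/def2-SVP to M06-2X/def2-TZVP//B3LYP-D3(BJ)/def2-SVP the barrier, counted from the separated molecules, rises by 3.5 kcal/mol; both barriers are in electronic energy in the gas phase. For the other, from B3LYP-D3(BJ)/def2-SVP to PBE0-D3(BJ)/def2-TZVP//B3LYP-D3(BJ)/def2-SVP the barrier, counted from the separated molecules, rises by 1.7 kcal/mol; both barriers are in electronic energy in the gas phase.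

Solvent comes last, one medium at a time. In the polar case, the barrier, counted from the separated molecules, rises by 2.6 kcal/mol on the way from the gas phase into a conductor-like polarizable continuum model of acetonitrile, at B3LYP-D3(BJ)/def2-SVP, in electronic energy. With the second model, the barrier, counted from the separated molecules, rises by 3.1 kcal/mol on the way from the gas phase into the SMD (solvation model based on density) continuum model of acetonitrile, at B3LYP-D3(BJ)/def2-SVP, in electronic energy. I turn to the other medium. Here, the barrier, counted from the separated molecules, rises by 1.5 kcal/mol on the way from the gas phase into a conductor-like polarizable continuum model of toluene, at B3LYP-D3(BJ)/def2-SVP, in electronic energy. With its second model, the barrier, counted from the separated molecules, rises by 2.3 kcal/mol on the way from the gas phase into the SMD (solvation model based on density) continuum model of toluene, at B3LYP-D3(BJ)/def2-SVP, in electronic energy.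

Where does the step lead? The step shows a -72.6 kcal/mol reaction energy between the minima at the two ends of the path, in electronic energy at B3LYP-D3(BJ)/def2-SVP in the gas phase. The path has a -76.1 kcal/mol reaction energy between the minima at the two ends of the path, in electronic energy at ωB97M-V/def2-TZVP//B3LYP-D3(BJ)/def2-SVP in the gas phase.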